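Look at the step as drawn, `F/[CH:3]=[CH:4]/[CH:6]=[CH2:9].Fc1cccc(C[CH:7]=[O:5])c1>>Fc1cccc(C[C@@H:7]2[C@H:3](F)[CH:4]=[CH:6][CH2:9][O:5]2)c1`, and ask what sits on the reacting atoms. What does C3 carry? A fluorine. And C9? Only hydrogens: it is the methylene end of the chain. Now turn to the other molecule. C7 is the aldehyde carbon, with one hydrogen and a methylene link to a benzene ring that bears a fluorine of its own. O5 is the oxygen on C7, and it carries nothing else.

Which bonds have to change? C3-C7 forms and C9-O5 forms, so a ring of six atoms closes in the drawn product. C7-O5 drops to a single bond, C3-C4 and C6-C9 each drop to a single bond, and C4-C6 rises to a double bond. The fluorine stays on C3, and the side chain stays on C7, so these two groups end up on neighbouring ring atoms. The step drawn here, read from left to right, is a hetero-Diels-Alder reaction of a diene with a heterodienophile.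

Where was the geometry found? The saddle point and the minima on both sides were optimised at B3LYP-D3(BJ)/def2-SVP in gas phase. At the saddle point the reacting atoms form a ring of six atoms, and the shape is endo. Every other level is a single point on those structures. So what is open? How high is the barrier at each level, and how far apart do the numbers lie?

In what comes, energies are given in electronic energy at B3LYP-D3(BJ)/def2-SVP in the gas phase and a barrier is counted from the separated molecules, unless something else is named. Take the shifts first, each one counted from the level of the geometry. Going from B3LYP-D3(BJ)/def2-SVP to B3LYP/6-31G(d)//B3LYP-D3(BJ)/def2-SVP, in electronic energy in the gas phase, raises the barrier, counted from the separated molecules, by 10.5 kcal/mol. One term of the geometry's own level has a number of its own: at B3LYP-D3(BJ)/def2-SVP, in electronic energy, the D3(BJ) dispersion term lowers the barrier, counted from the separated molecules, by 11.0 kcal/mol. For the next level, going from B3LYP-D3(BJ)/def2-SVP to M06-2X/6-311+G(d,p)//B3LYP-D3(BJ)/def2-SVP, in electronic energy in the gas phase, raises the barrier, counted from the separated molecules, by 5.5 kcal/mol. Then, going from B3LYP-D3(BJ)/def2-SVP to PBE0-D3(BJ)/def2-SVP//B3LYP-D3(BJ)/def2-SVP, in electronic energy in the gas phase, lowers the barrier, counted from the separated molecules, by 1.5 kcal/mol. And lastly, going from B3LYP-D3(BJ)/def2-SVP to ωB97M-V/def2-TZVP//B3LYP-D3(BJ)/def2-SVP, in electronic energy in the gas phase, raises the barrier, counted from the separated molecules, by 7.1 kcal/mol.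

Now for the barriers themselves, taken in the same order. Level after level on the same structures (the saddle point and the minima on both sides, from B3LYP-D3(BJ)/def2-SVP), the barrier in electronic energy above the separated molecules in the gas phase reads 17.4 kcal/mol at B3LYP-D3(BJ)/def2-SVP, 27.9 kcal/mol at B3LYP/6-31G(d), 28.4 kcal/mol at B3LYP/def2-SVP, 22.9 kcal/mol at M06-2X/6-311+G(d,p), 15.9 kcal/mol at PBE0-D3(BJ)/def2-SVP and 24.5 kcal/mol at ωB97M-V/def2-TZVP.

What of the two ends of the step, product against reactants? The calculation has a reaction energy that comes to -26.4 kcal/mol in electronic energy between the separate, relaxed molecules of the two sides at B3LYP-D3(BJ)/def2-SVP in the gas phase. Alongside it stand a reaction energy that comes to -18.9 kcal/mol in electronic energy between the separate, relaxed molecules of the two sides at B3LYP/6-31G(d)//B3LYP-D3(BJ)/def2-SVP in the gas phase and a reaction energy that comes to -18.7 kcal/mol in electronic energy between the separate, relaxed molecules of the two sides at B3LYP/def2-SVP//B3LYP-D3(BJ)/def2-SVP in the gas phase. Then come a reaction energy that comes to -28.2 kcal/mol in electronic energy between the separate, relaxed molecules of the two sides at M06-2X/6-311+G(d,p)//B3LYP-D3(BJ)/def2-SVP in the gas phase and a reaction energy that comes to -34.1 kcal/mol in electronic energy between the separate, relaxed molecules of the two sides at PBE0-D3(BJ)/def2-SVP//B3LYP-D3(BJ)/def2-SVP in the gas phase. The series closes with a reaction energy that comes to -26.8 kcal/mol in electronic energy between the separate, relaxed molecules of the two sides at ωB97M-V/def2-TZVP//B3LYP-D3(BJ)/def2-SVP in the gas phase.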